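A: In `COC[C:9]1=[C:1](OC)[C@@H:5]2CC[C@H:2]1[C:6]2=[O:8]>>COC[C:9]1=[CH:2]CC[CH:5]=[C:1]1OC.[C-:6]#[O+:8]`, C5-C6 and C2-C6 break, and those are the only two sigma bonds cut. No pair of atoms that stands apart in the reactant is joined in the product.

B: What holds C6 in the reactant?

A: C6 is the carbonyl carbon, joined to the bridgehead carbons C5 and C2 and double-bonded to O8, so it spans the six-membered ring made of C9, C1, C5, C2 and the two methylene carbons.

B: And the double bond in that ring?

A: It lies between C1 and C9. C1 bears the methoxy group and C9 the methoxymethyl group, and both groups stay on those atoms in the product.

B: Take C6 away and C5 and C2 each have an open valence. Where does it go?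

A: To their ring neighbours. C5-C1 rises to a double bond, C9-C2 rises to a double bond, and C1-C9 drops to a single bond.

B: Check the count at each carbon.

A: C5 keeps its hydrogen and its methylene neighbour, and a second bond to C1 takes the place of its bond to C6. C2 does the same toward C9. C1 and C9 keep three neighbours each, and each still has one double bond, now to a bridgehead carbon of the reactant.

B: And the stereocentres?

A: C5 and C2 are stereocentres in the reactant, and the six-membered ring of the product carries none.

B: What leaves the ring?

A: C6 and O8 leave as one molecule, carbon monoxide, drawn with a triple bond, a formal negative charge on C6 and a formal positive charge on O8.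

B: One reactant gives two molecules, then. How high is the pass?

A: Each number in a solvent rests on single points at the gas-phase geometries, in electronic energy at B3LYP-D3(BJ)/def2-SVP, and is set against the gas phase; the barrier is counted from the minimum at the reactant end of the path; up to 0.5 kcal/mol counts as about the same.

B: In the calculation, the departure of C6 and O8 comes with a barrier of 33.5 kcal/mol in the gas phase.

A: For acetonitrile, the conductor-like model raises the barrier by 2.3 kcal/mol; SMD raises it by 3.0 kcal/mol.

B: For toluene, the conductor-like model raises the barrier by 1.3 kcal/mol; SMD raises it by 2.1 kcal/mol.

A: Acetonitrile leaves the barrier 1.0 kcal/mol above where toluene leaves it, both in the conductor-like model.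

B: By charge is meant the IAO charge.

A: The labelled atoms are C1 and C9 of the ring double bond, the bridgehead carbons C5 and C2, and the carbonyl pair C6 and O8; at them, C5-C6 and C2-C6 break, C5-C1 and C9-C2 each rise to a double bond, C1-C9 drops to a single bond, and C6-O8 is drawn double in the reactant and triple in carbon monoxide.

B: Signs aside, the labelled atoms bear 0.41 e less charge at the transition state than at the reactant end of the path. Take 100 steps computed alike whose labelled atoms bear over 0.10 e less charge, signs aside, at the transition state: acetonitrile in the conductor-like model lowers the barrier in 31 of them, leaves it about the same in 36 and raises it in 33; this step is among the 33 with the higher barrier; in SMD acetonitrile raises this step's barrier.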